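The bond that has to be made in `C[C:7](=[CH2:1])[C:3](c1ccco1)=[N+:8]=[N-:2]>>C[C:7]1=[C:3](c2ccco2)[N:8]=[N:2][CH2:1]1` is C1-N2, and as drawn none has to be broken. As drawn, from left to right, this step is a 1,5-electrocyclisation of a vinyldiazo compound to a 3H-pyrazole. The open chain of the reactant runs from the methylene end C1 through C7 and C3 to the diazo group, N8 and N2. C1 carries two hydrogens and is doubly bonded to C7, which also carries a methyl group. C3 is singly bonded to C7, carries a furan ring through the ring carbon next to the oxygen, and is doubly bonded to N8. N8 holds the formal positive charge, and the terminal atom N2 holds the formal negative charge. C1-C7 and C3-N8 drop to single bonds, and C7-C3 rises to a double bond. The product `C[C:7]1=[C:3](c2ccco2)[N:8]=[N:2][CH2:1]1` is a five-membered ring closed by the new bond and free of formal charges: C1 is a ring methylene, C7 and C3 share the carbon-carbon double bond of the ring and bear the methyl group and the furan ring, and N2 is doubly bonded to N8. Gas phase, electronic energies, barriers from the reactant at its lowest located minimum; the geometries come from B3LYP-D3(BJ)/def2-SVP. 22.6 kcal/mol at B3LYP-D3(BJ)/def2-SVP, 24.8 kcal/mol at ωB97M-V/def2-TZVP: this step's barrier moves by +2.2 kcal/mol between the two. In its class, 65 steps computed alike, the same change comes to +0.7 kcal/mol in the median and to between -0.4 kcal/mol and +1.1 kcal/mol in eight of ten: this step lies over the upper end of that span. Here the allowance outweighs the class's median move, +0.7 kcal/mol; for a next step of this class computed alike, add the class's median to its barrier at B3LYP-D3(BJ)/def2-SVP and allow 1.1 kcal/mol either way for the barrier at ωB97M-V/def2-TZVP: of the steps counted, eight of ten or more bear that out. Two distances for this step: 2.2 kcal/mol between its barriers at B3LYP-D3(BJ)/def2-SVP and at ωB97M-V/def2-TZVP as they stand, 1.5 kcal/mol once the median is added (23.3 kcal/mol): the latter is outside the allowance. The 65 steps counted do not include this step.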